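A: Start with the drawing: `C[S@@:7](=[O:6])[C@:5]1(c2c(F)c(F)c(F)c(F)c2F)CC[CH2:4]1>>C[S:7][OH:6].Fc1c(F)c(F)c([C:5]2=[CH:4]CC2)c(F)c1F`. The reactant holds a four-membered carbon ring. In that ring C5 carries a pentafluorophenyl group and the sulfur S7. S7 bears a methyl group and the oxygen O6.

B: And what stands next to C5?

A: C4, a ring carbon bearing H4. H4-C4 and C5-S7 break, H4-O6 forms, C4-C5 rises to a double bond, and S7-O6 drops to a single bond. The step drawn here, read from left to right, is a sulfoxide syn elimination.

B: What would one expect from these structures alone?

A: The forecaster reasoned that the pentafluorophenyl group should ease the barrier by taking up negative character at C5. The forecaster expected the rigid ring to hold H4 well placed for O6, and that should help too. For the reaction energy, conjugation of the new alkene with the aryl ring should help. Against that, a double bond inside the small ring should cost energy. The forecaster concluded that the balance should fall on the downhill side.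

B: Then fix what we mean by an energy.

A: Unless the sentence names something else, read every energy as electronic energy at ωB97M-V/def2-TZVP on geometries from B3LYP-D3(BJ)/def2-SVP in the gas phase and every barrier as measured from the reactant at its lowest located minimum.

B: How high is the climb to the saddle point?

A: The calculation arrives at a 38.0 kcal/mol barrier at ωB97M-V/def2-TZVP//B3LYP-D3(BJ)/def2-SVP in the gas phase, in electronic energy, above the reactant at its lowest located minimum. The blind forecast of 27.0 kcal/mol for the barrier in electronic energy above the reactant at its lowest located minimum at ωB97M-V/def2-TZVP//B3LYP-D3(BJ)/def2-SVP in the gas phase lies 11.0 kcal/mol under the calculated value.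

B: What do other levels give for the same structures?

A: With the saddle point and the minima on both sides kept as optimised at B3LYP-D3(BJ)/def2-SVP, the barrier in electronic energy above the reactant at its lowest located minimum in the gas phase comes to 23.5 kcal/mol at B3LYP-D3(BJ)/def2-SVP, 24.7 kcal/mol at B3LYP/6-31G(d), 33.8 kcal/mol at M06-2X/6-31G(d), 32.0 kcal/mol at PBE0-D3(BJ)/def2-TZVP and 38.0 kcal/mol at ωB97M-V/def2-TZVP.

B: Set each against the level of the geometry.

A: Set against B3LYP-D3(BJ)/def2-SVP, B3LYP/6-31G(d)//B3LYP-D3(BJ)/def2-SVP raises the barrier, counted from the reactant at its lowest located minimum, by 1.2 kcal/mol; both barriers are in electronic energy in the gas phase. Next, set against B3LYP-D3(BJ)/def2-SVP, M06-2X/6-31G(d)//B3LYP-D3(BJ)/def2-SVP raises the barrier, counted from the reactant at its lowest located minimum, by 10.3 kcal/mol; both barriers are in electronic energy in the gas phase. Finally, set against B3LYP-D3(BJ)/def2-SVP, PBE0-D3(BJ)/def2-TZVP//B3LYP-D3(BJ)/def2-SVP raises the barrier, counted from the reactant at its lowest located minimum, by 8.5 kcal/mol; both barriers are in electronic energy in the gas phase.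

B: Where does the step lead?

A: The calculation gives a 13.1 kcal/mol reaction energy at ωB97M-V/def2-TZVP//B3LYP-D3(BJ)/def2-SVP in the gas phase, in electronic energy, between the minima at the two ends of the path. The path shows a 3.6 kcal/mol reaction energy at B3LYP-D3(BJ)/def2-SVP in the gas phase, in electronic energy, between the minima at the two ends of the path. The step yields a 19.9 kcal/mol reaction energy at ωB97M-V/def2-TZVP//B3LYP-D3(BJ)/def2-SVP in the gas phase, in electronic energy, between the separate, relaxed molecules of the two sides. The blind forecast of -4.0 kcal/mol for the reaction energy in electronic energy between the separate, relaxed molecules of the two sides at ωB97M-V/def2-TZVP//B3LYP-D3(BJ)/def2-SVP in the gas phase lies 23.9 kcal/mol under the calculated value.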